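How high is the barrier for taking this ring compound apart, and what should I allow for on a next step like it?

Let us start from the drawing, `COC(=O)c1ccc([N:9]2[CH2:1][CH2:8][C:7]2=O)cc1>>COC(=O)c1ccc([N:9]=[C:7]=O)cc1.[CH2:1]=[CH2:8]`, and from the groups on its reacting atoms. N9 carries a benzene ring, and that ring has a methyl ester group para to N9. C7 carries a carbonyl oxygen. C1 and C8 are methylene groups, each with two hydrogens and no other substituent.

The step drawn here, read from left to right, is a [2+2] cycloreversion of a beta-lactam to an alkene and an isocyanate.

The lactam ring of the reactant has four atoms. N9 is bonded to C1 and to C7, and C8 links C1 to C7, which closes the ring. Two bonds break: C8-C7, between a methylene carbon and the carbonyl carbon, and C1-N9, between the other methylene carbon and the nitrogen. These two bonds share no atom, and the ring opens into two separate molecules. C8-C1 rises to a double bond, and the two methylene carbons leave as ethylene, `C=C`. N9-C7 rises to a double bond as well. C7 now bears only N9 and its oxygen, and N9 bears only C7 and the benzene ring: this is the isocyanate `COC(=O)c1ccc(N=C=O)cc1`.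

Electronic energies in the gas phase, barriers from the reactant at its lowest located minimum; both levels on geometries from B3LYP-D3(BJ)/def2-SVP.

-4.9 kcal/mol: by so much this step's barrier moves from B3LYP-D3(BJ)/def2-SVP, 58.5 kcal/mol, to B3LYP-D3(BJ)/def2-TZVP, 53.6 kcal/mol.

That move has a median of -4.8 kcal/mol in its class (43 steps computed alike) and runs from -5.3 kcal/mol to -4.2 kcal/mol in eight of ten: this step lies inside that span.

For a next step computed alike expect the barrier at B3LYP-D3(BJ)/def2-TZVP within 0.6 kcal/mol of its barrier at B3LYP-D3(BJ)/def2-SVP plus the class's median: in the class itself that held for eight of ten or more of the steps.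

Left as it stands, this step's 58.5 kcal/mol at B3LYP-D3(BJ)/def2-SVP lies 4.9 kcal/mol from its barrier at B3LYP-D3(BJ)/def2-TZVP; once the median is added the distance is 0.1 kcal/mol (the sum: 53.7 kcal/mol): within the allowance.

This step belongs to the 43 steps counted.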